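Start with the drawn structures. The aminooxy member is `N[CH:2]=[CH2:3].NO[CH:7]=O>>NO[C:7](=O)[CH2:3][CH2:2]N` and the cyano member is `N[CH:2]=[CH2:3].N#C[CH:7]=O>>N#C[C:7](=O)[CH2:3][CH2:2]N`. The enamine `[CH2:3]=[CH:2]N` is common to both, with its amino group on C2 and a methylene end at C3. The other partner is a formyl compound, `NO[CH:7]=O` or `N#C[CH:7]=O`. The group that varies sits directly on C7, the carbonyl carbon, an atom that gives up H7 and takes on C3. C3-C7 forms, C2-H7 forms, C7-H7 breaks, and the reacting atoms make a ring of four atoms at the transition state.

The forecaster reasoned that the step would depend on how readily C7 accepts the attack of C3. It reasoned that the oxygen lone pair of the aminooxy group would feed into the carbonyl and stabilise the starting material. The cyano group was expected to pull electron density away from C7 and to offer no such donation. The forecaster concluded that the cyano member would have the lower barrier, and it expected the gap to be wide.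

For the energies, the level is ωB97M-V/def2-TZVP//B3LYP-D3(BJ)/def2-SVP in the gas phase and the energies are given in electronic energy, unless something else is named; a barrier is counted from the complex of the two partners. On the ordering, the blind forecast that the cyano member would have the lower barrier holds: the barrier in electronic energy above the complex of the two partners at ωB97M-V/def2-TZVP//B3LYP-D3(BJ)/def2-SVP in the gas phase for the cyano member, 37.3 kcal/mol, is lower than that for the aminooxy member, 51.9 kcal/mol. In the calculation, the barrier in electronic energy above the complex of the two partners at ωB97M-V/def2-TZVP//B3LYP-D3(BJ)/def2-SVP in the gas phase of the aminooxy member lies 14.6 kcal/mol above that of the cyano member. As to the size of that gap, the blind forecast of 9.0 kcal/mol for the gap by which the cyano member would lie below the other, both barriers taken in electronic energy above the complex of the two partners at ωB97M-V/def2-TZVP//B3LYP-D3(BJ)/def2-SVP in the gas phase, came out 5.6 kcal/mol too small.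

Now the two transition states, bond by bond. The varied group stands on C7. The bond to ask about at the outset is C3-C7. Its length comes out like this: C3-C7 at the transition state of the cyano member, 1.60 Å, is longer than that bond at the transition state of the aminooxy member, 1.54 Å. For how far a bond has changed, the bond orders are of Wiberg's kind, in the IAO basis, at B3LYP-D3(BJ)/def2-SVP. By that count, the share of its change in bond order that C3-C7 has made at the transition state of the cyano member, 83%, is smaller than that at the transition state of the aminooxy member, 92%. Within the aminooxy member, C3-C7 is further along than C2-H7 at the transition state of the aminooxy member, and C3-C7 is further along than C7-H7 at the transition state of the aminooxy member. For the cyano case, at the transition state of the cyano member, C3-C7 is further along than C2-H7, and at the transition state of the cyano member, C3-C7 is further along than C7-H7. Across the pair, the two members are about the same in the C7-H7 distance, the share of its change in bond order that C2-H7 has made and the share of its change in bond order that C7-H7 has made, all at the transition state. Along the path, the transition state is central in both members. At the far end of the step, the reaction energy in electronic energy between the minima at the two ends of the path at ωB97M-V/def2-TZVP//B3LYP-D3(BJ)/def2-SVP in the gas phase for the aminooxy member, -22.3 kcal/mol, is lower than that for the cyano member, -21.2 kcal/mol.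

That leaves the landing of H7 on C2, where C2-H7 at the transition state of the cyano member, 1.79 Å, is shorter than that bond at the transition state of the aminooxy member, 1.89 Å. Which distance at the transition state goes with the barrier in this pair?

In this pair the lower barrier in electronic energy above the complex of the two partners at ωB97M-V/def2-TZVP//B3LYP-D3(BJ)/def2-SVP in the gas phase goes with the shorter C2-H7 distance at the transition state.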